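The triazine `COC(=O)O[c:8]1nc[cH:7][n:4][n:1]1` carries a methyl carbonate group on C8, joined to the ring through an oxygen atom. C8 has N1 as one ring neighbour and an unlabelled ring nitrogen as the other. C7 lies three ring bonds from C8 in either direction; it bears a hydrogen atom and stands between N4 and an unlabelled ring carbon. N1 and N4 are bonded to each other, and neither bears a substituent. The alkyne `Clc1cccc([C:3]#[CH:5])c1` is terminal: C5 bears a hydrogen atom, and C3 bears a phenyl ring with a chlorine atom in the meta position. The reaction as drawn is `COC(=O)O[c:8]1nc[cH:7][n:4][n:1]1.Clc1cccc([C:3]#[CH:5])c1>>COC(=O)O[c:8]1nc[cH:7][c:3](-c2cccc(Cl)c2)[cH:5]1.[N:4]#[N:1]`. As drawn, from left to right, this step is a Diels-Alder reaction of a triazine or pyridazine with an alkyne in which dinitrogen leaves in the same kinetic step. From the saddle point the path followed at this level leads down to the aromatic ring and dinitrogen and passes the bicyclic adduct's geometry without stopping at a minimum. C5, with its hydrogen atom, forms the new bond C8-C5 to the ring carbon that bears the carbonate group. C3, with its chlorophenyl ring, forms the new bond C7-C3 to the ring carbon that bears hydrogen. In the triazine ring, C8-N1 breaks and N4-C7 breaks, and N1 and N4 leave as a pair. N1-N4 becomes the triple bond of dinitrogen, `N#N`. C5-C3, a triple bond in the alkyne, becomes a bond of the new pyridine ring in `COC(=O)O[c:8]1[cH:5][c:3](-c2cccc(Cl)c2)[cH:7]cn1`. In that ring, C8 is now bonded to C5 and C7 to C3. The unlabelled nitrogen is the one ring nitrogen, with the carbonate group on the carbon next to it and the chlorophenyl ring on the carbon opposite it. Measured from the separated molecules, the two barriers share one level, B3LYP-D3(BJ)/def2-SVP, which also gave geometries and harmonic frequencies; each gas counts as ideal, 1 atm, 298.15 K; in this class two molecules meet at the saddle point. Zero-point energy, thermal enthalpy and entropy all change on the way up; the first two changes, and minus the temperature times the third, make the electronic barrier a free energy of activation. This step has an electronic barrier of 19.4 kcal/mol; in free energy it stands at 33.1 kcal/mol: a correction of +13.7 kcal/mol. The entropy term alone comes to +13.7 kcal/mol: at the saddle point two molecules move as one unit, and free motion has turned into vibration. +14.1 kcal/mol is the median correction over 296 of the class's steps, and +12.9 kcal/mol to +15.4 kcal/mol holds four in five of them; the step told here lies inside that range. On a further step of the class add 14.1 kcal/mol to the electronic barrier and keep a margin of 1.3 kcal/mol: that held in at least four of five counted steps. This step's own sum, 33.5 kcal/mol, misses the computed 33.1 kcal/mol by 0.4 kcal/mol: inside the margin.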